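A forecaster began from structures alone. It saw the reaction as drawn, `C[C:2](N)=[CH2:1].CC[NH:3][OH:7]>>CC[N@H+:3]([O-:7])[C:2](C)(N)[CH3:1]`, along with the bonds that change, the level and the medium. It saw nothing of what the calculation returned. Partner A is `CC[NH:3][OH:7]`, which bears N3, H7 and O7, and partner B is `[CH2:1]=[C:2](C)N`, which bears C1 and C2.

The drawing can be read atom by atom. N3 carries an ethyl group, a hydrogen and O7, and O7 carries H7. C2 carries a methyl group and an amino group and is doubly bonded to C1, a terminal methylene carbon. Two bonds form, N3-C2 and H7-C1, and one bond breaks, O7-H7, while C2-C1 drops to a single bond. In the drawn product C1 has become a methyl group bearing the former H7, C2 has four single bonds, N3 carries a positive charge and O7 a negative one.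

The forecaster reasoned that the breaking of O7-H7 should weigh on the barrier. It also thought that N3, still neutral and carrying its own hydrogen, would be pushing its lone pair into a carbon of weak electrophilicity. Relief was expected from the substituents. The forecaster argued that the amino group on C2 should push electron density onto C1 through the double bond, and that C1 should therefore be a good proton acceptor. Positive charge should build at C2 as H7 arrived at C1, and the amino group should stabilise that charge in iminium fashion. C2 would then be a better partner for N3 than an ordinary alkene carbon. The ethyl group should raise the nucleophilicity of N3 slightly. The forecaster concluded that the barrier would lie clearly below that of an unactivated alkene. It pictured H7 roughly midway in its transfer. One would expect the new carbon-nitrogen bond to be long at that point. It expected the transition state to sit centrally between the complex and the zwitterionic product.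

The calculation starts with the course of the path. The path has a single stage. The optimised saddle point has a single imaginary frequency of 648i cm-1. The new carbon-nitrogen contact stands at N3-C2 at 2.27 Å at the transition state, against N3-C2 at 1.60 Å at the product end of the path. The blind forecast of 1.95 Å for N3-C2 at the transition state came out 0.32 Å too short. The hydrogen on its way to carbon shows H7-C1 at 1.26 Å, against H7-C1 at 1.10 Å at the product end of the path. The blind forecast of 1.40 Å for H7-C1 at the transition state came out 0.14 Å too long. The bond that breaks appears as O7-H7 at 0.97 Å at the reactant end of the path and then as O7-H7 at 1.36 Å at the transition state.

The next question concerns the bonding at each contact: the charges are IAO charges and the bond orders are of Wiberg's kind, in the IAO basis, at B3LYP-D3(BJ)/def2-SVP. The computed values are an N3-C2 bond order of 0.28 at the transition state, an H7-C1 bond order of 0.57 and an O7-H7 bond order of 0.33. The drawn double bond stands at a C2-C1 bond order of 1.24. N3-C2 has made 35% of its change in bond order; H7-C1 has made 60% of its change in bond order; O7-H7 has made 61% of its change in bond order. The three forming and breaking bonds have made 52% of their change in bond order on average. On the overall position, the blind forecast that the transition state would be central holds: this is a central transition state. At the transition state, O7-H7 and H7-C1 are about equally far along, and along the path O7-H7 and H7-C1 change together.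

The imaginary mode tells where the motion lies. O7-H7 makes up 62% of the stretching of the three forming and breaking bonds in the imaginary mode; H7-C1 makes up 35% of the stretching of the three forming and breaking bonds in the imaginary mode; N3-C2 makes up 3% of the stretching of the three forming and breaking bonds in the imaginary mode.

Charges come next, atom by atom. The calculation has N3 with a charge of -0.24 e at the reactant end of the path beside N3 with a charge of -0.09 e at the transition state. For the oxygen it has O7 with a charge of -0.47 e at the reactant end of the path beside O7 with a charge of -0.53 e at the transition state. Charge also passes between the two molecules: partner A has taken up 0.07 e of charge at the transition state, and partner B has given up 0.07 e of charge at the transition state.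

What remains is the energy of the step. What follows is electronic energy at ωB97M-V/def2-TZVP on geometries from B3LYP-D3(BJ)/def2-SVP in the gas phase wherever nothing else is named, with each barrier counted from the complex of the two partners. The two partners pay unequally for reaching the saddle geometry: the electronic distortion energy of partner B at B3LYP-D3(BJ)/def2-SVP in the gas phase, 15.3 kcal/mol, is smaller than that of partner A, 44.7 kcal/mol. The 44.7 kcal/mol of electronic energy to distort partner A, the 15.3 kcal/mol of electronic energy to distort partner B and the electronic interaction energy of -49.3 kcal/mol between them add up to the barrier of 10.7 kcal/mol in electronic energy above the separated molecules at B3LYP-D3(BJ)/def2-SVP in the gas phase. Beside it stands a barrier of 20.8 kcal/mol in electronic energy above the complex of the two partners at B3LYP-D3(BJ)/def2-SVP in the gas phase. One caution: in a basis of this size each partner borrows the other's basis functions once the two are close, which lowers the complex and the transition state by a few kcal/mol against the separated molecules (basis-set superposition). The balance of the step comes to a 2.9 kcal/mol reaction energy in electronic energy between the minima at the two ends of the path at ωB97M-V/def2-TZVP//B3LYP-D3(BJ)/def2-SVP in the gas phase. The climb also appears as a barrier of 29.0 kcal/mol in electronic energy above the complex of the two partners at M06-2X/def2-TZVP//B3LYP-D3(BJ)/def2-SVP in the gas phase. The last figure for the climb is a barrier of 27.9 kcal/mol in electronic energy above the complex of the two partners at ωB97M-V/def2-TZVP//B3LYP-D3(BJ)/def2-SVP in the gas phase. The blind forecast of 23.0 kcal/mol for the barrier in electronic energy above the complex of the two partners at ωB97M-V/def2-TZVP//B3LYP-D3(BJ)/def2-SVP in the gas phase came out 4.9 kcal/mol too low.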